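Trust the drawing for what it shows, and for nothing beyond that. The reaction as drawn is `COC(=O)[c:11]1[n:3][n:8][cH:4][n:7][n:1]1.CC[C:2]#[CH:6]>>CC[C:2]1=[CH:6][C@@H:4]2[N:8]=[N:3][C@@:11]1(C(=O)OC)[N:1]=[N:7]2`.

One partner is a six-membered ring of four nitrogens and two carbons, and the other is a four-carbon chain with its triple bond at the end. C11 carries the methyl ester group and has N1 and N3 as ring neighbours. C4, across the ring, carries a hydrogen and has N7 and N8 as neighbours. On the chain, C2 carries the ethyl group and C6 a hydrogen.

As drawn, from left to right, this step is a Diels-Alder reaction of an azine with an alkyne.

Two bonds form, C11-C2 and C4-C6. With C11-C2 in place, the ester-bearing carbon and the ethyl-bearing carbon are neighbours. On the right of the arrow, C11 and C4 are joined by three bridges: N3 and N8, N1 and N7, C2 and C6. N1-N7 and N3-N8 are drawn there as double bonds. C2-C6 is drawn triple on the left and double on the right. C11-N1, C11-N3, N7-C4 and N8-C4 are drawn as single bonds on the right. A drawing gives no distance and no energy, and those have to come from the calculation.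

A sceptic wants the terms stated. Here the level is B3LYP-D3(BJ)/def2-SVP in the gas phase, the energies are given in electronic energy and a barrier is counted from the complex of the two partners, unless something else is named. Charges are IAO charges and bond orders are Wiberg bond orders in the IAO basis.

So how far apart do C11 and C2 stand, and C4 and C6, at the start? 1% of the way along the stretch of the path in which the bonds change, the electronic energy at B3LYP-D3(BJ)/def2-SVP in the gas phase lies 10.3 kcal/mol above the complex of the two partners; C11-C2 measures 2.75 Å (bond order 0.05), C4-C6 measures 2.56 Å (0.07).

The atoms to watch stay the same: C11 and C2, C4 and C6. Where does the transition state lie, and what do these two contacts show there? 40% of the way along that stretch, the energy lies at 19.1 kcal/mol; C11-C2 measures 2.39 Å (bond order 0.23), C4-C6 measures 2.06 Å (0.38).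

How high is the barrier, then, and what does a second level make of it? The calculation gives a 19.1 kcal/mol barrier above the complex of the two partners, in electronic energy at B3LYP-D3(BJ)/def2-SVP in the gas phase. Right beside it stands a 21.6 kcal/mol barrier above the complex of the two partners, in electronic energy at ωB97M-V/def2-TZVP//B3LYP-D3(BJ)/def2-SVP in the gas phase.

Early or late, if the bond orders are the judge? Early or late is judged here by the bond orders: on average the two forming bonds have come 30% of their way at the transition state (early under 40%, late over 60%), which makes it early; the place on the way, in per cent of the stretch, is a second measure. The path runs in one stage.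

How much remains? From the point at 40% of the stretch of the path in which the bonds change, the energy has 51.8 kcal/mol yet to fall to the minimum at the product end of the path. For the path as a whole the calculation gives a -32.7 kcal/mol reaction energy between the minima at the two ends of the path, in electronic energy at B3LYP-D3(BJ)/def2-SVP in the gas phase.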